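`CC(C)/[CH:2]=[S+:3]/[O-:1].CC(=O)[C:4](C)=[CH2:7]>>CC(=O)[C@:4]1(C)[C@@H:2](C(C)C)[S:3][O:1][CH2:7]1`

`CC(C)/[CH:2]=[S+:3]/[O-:1].C[C:4](C=O)=[CH2:7]>>CC(C)[C@@H:2]1[S:3][O:1][CH2:7][C@@:4]1(C)C=O`

The pair shown is made of two reactions of a single class: from left to right as drawn, a 1,3-dipolar cycloaddition of a sulfine (a thiocarbonyl oxide) to an alkene each time.

One change separates the two drawings: the acetyl member has an acetyl group on C4 where the formyl member has a formyl group. Left-hand side, both members: a sulfine with an isopropyl group on C2, C2 double-bonded to S3, and O1 on S3, with S3 drawn as plus and O1 as minus. Beside it stands the alkene: C4 carries a methyl group and the changed group, and is double-bonded to the methylene end C7. Right-hand side, both members: one molecule with a five-membered ring, running C2, S3, O1, C7, C4 and back to C2. New on the right are C2-C4 and O1-C7. C2-S3 drops to a single bond. C4-C7 drops to a single bond as well. The two formal charges are gone. Now the position of the changed group: its carbonyl carbon is bonded directly to C4 on each side, an alkene carbon on the left and a ring carbon on the right, and C4 is an atom whose bonds change. The part that differs, a methyl group in the acetyl member and a hydrogen in the formyl member, sits on that carbonyl carbon, two bonds from C4.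

Either member's reaction energy is a difference between the separate, relaxed molecules of the two sides: right-hand side less left-hand side; two reaction energies within 1.0 kcal/mol of each other are too close to call; otherwise the more negative one is named as the lower; only the kind of energy changes; level and medium stay B3LYP-D3(BJ)/def2-SVP and the gas phase; the same structures, optimised at B3LYP-D3(BJ)/def2-SVP, are used for both kinds of energy, and the harmonic frequencies come from that level; in the zero-point-corrected energy each molecule's electronic energy is raised by the zero-point energy of its harmonic vibrations.

The acetyl member's reaction energy in electronic energy amounts to -39.3 kcal/mol, the formyl member's to -37.3 kcal/mol; the acetyl member's reaction energy is the lower of the two, by 2.0 kcal/mol.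

The acetyl member has a reaction energy of -34.5 kcal/mol in the zero-point-corrected energy, the formyl member one of -32.7 kcal/mol: the acetyl member is lower in reaction energy by 1.8 kcal/mol.

The formyl member's reaction energy less the acetyl member's equals the energy of an exchange on paper, in which the formyl member's reaction runs forwards and the acetyl member's backwards.

As the kind of energy changes, the acetyl member's reaction energy shifts by +4.8 kcal/mol, the formyl member's by +4.6 kcal/mol; the difference between the two changes by 0.2 kcal/mol, from +2.0 kcal/mol to +1.8 kcal/mol.

From 376 reactions of this class 480 pairs were formed and counted: the median sizes are 4.8 kcal/mol for the shift of a reaction energy and 0.2 kcal/mol for the change of a difference; in eight pairs out of ten the change stays at 0.4 kcal/mol or less; a lower member is named in electronic energy in 374 pairs; in the zero-point-corrected energy that member stays lower in 360, gives way in none, and the call is too close in 14; that count includes this pair.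

Given a further pair from this class, carry the difference in electronic energy over unchanged; eight times out of ten the difference in the zero-point-corrected energy lies within 0.4 kcal/mol of that; the ranking is kept in 360 of 374 ranked pairs; single reaction energies are shifted at least twice as much, 4.8 kcal/mol against 0.2 kcal/mol in the median; what is measured is the change of the kind of energy, not the error of the harmonic treatment.

This pair: a change of 0.2 kcal/mol in the difference, within the 0.4 kcal/mol that covers eight pairs in ten; in electronic energy as in the zero-point-corrected energy, the lower reaction energy belongs to the acetyl member.

How often such an estimate holds was counted on some computed cases of the class; for further cases it may hold less often.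

A basis as small as def2-SVP describes oxidised sulfur poorly. B3LYP-D3(BJ)/def2-SVP puts the electronic reaction energies too low: on the same geometries ωB97M-V/def2-TZVP gives -31.2 kcal/mol for the acetyl member and -29.3 kcal/mol for the formyl member.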